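Which bonds have to be made and broken in `COC(=O)[N-:5]/[N+:2](C)=[N:3]/C.C/[CH:9]=[CH:8]\C>>COC(=O)[N:5]1[N:2](C)[N:3](C)[C@H:9](C)[C@@H:8]1C`?

The step drawn here, read from left to right, is a 1,3-dipolar cycloaddition of an azimine to an alkene.

Two bonds are new on the product side: N3-C9 forms, and N5-C8 forms. Neither molecule comes apart. N3-N2, drawn double in the azimine, drops to a single bond, and C9-C8, the double bond of the alkene, drops to a single bond.

Now the molecules on each side. On the left stands the azimine, a chain of three nitrogens, N5, N2 and N3. N5 carries a formal negative charge and a methoxycarbonyl group; N2, the middle atom, carries a formal positive charge and a methyl group; N3 carries a methyl group. Its partner is a four-carbon alkene: C9 and C8 each bear one hydrogen and one methyl group, and the two methyl groups are drawn cis across the double bond. On the right stands one molecule, a saturated five-membered ring that runs N5, N2, N3, C9, C8, with no formal charges. Each ring nitrogen has three single bonds, and both ring carbons are drawn as stereocentres.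

A reaction energy is the difference between the separate, relaxed molecules of the two sides; both levels are run on one set of geometries, from B3LYP-D3(BJ)/def2-SVP; the comparison is of electronic energies in the gas phase.

For this step the calculation gives a reaction energy of -32.0 kcal/mol at B3LYP/def2-SVP and of -41.5 kcal/mol at B3LYP-D3(BJ)/def2-SVP: a shift of -9.5 kcal/mol.

Within the class, over 232 counted steps, the same change of level shifts the reaction energy by -9.4 kcal/mol in the median, by -10.9 kcal/mol to -7.8 kcal/mol in eight of ten; among those counted, this step lies inside that span.

On a further step of the class, take 9.4 kcal/mol off its reaction energy at B3LYP/def2-SVP to estimate the one at B3LYP-D3(BJ)/def2-SVP, with a margin of 1.6 kcal/mol, as far as that span reaches from the median; it is the shift's spread that the margin measures: how near either level comes to the true value is another matter.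

Worked on this step, -32.0 kcal/mol less 9.4 kcal/mol makes -41.4 kcal/mol, where B3LYP-D3(BJ)/def2-SVP gives -41.5 kcal/mol; the two values lie 0.1 kcal/mol apart, inside the margin.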